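The bonds that have to be made and broken carry their atom labels in the drawn reaction: `N[C:5](N)=[NH:6].C[CH:1](C)[CH3:3]>>C[C:1](C)=[CH2:3].N[CH:5](N)[NH2:6]`. The bonds that change in this step: a carbon-hydrogen bond forms, a hydrogen-nitrogen bond forms, two carbon-hydrogen bonds break, a carbon-carbon single bond becomes a double bond and a carbon-nitrogen double bond becomes a single bond; the members of its class, steps that start from two molecules, drawn from a public data set and recomputed here, share this pattern. Of a structure only the changing bonds, and which of them have an atom in common, decide on membership; 9 non-hydrogen atoms is the largest member's size. In guanidine, `[NH:6]=[C:5](N)N`, the carbon C5 bears two amino groups and a double bond to N6, an imine nitrogen with one hydrogen. In isobutane, `C[CH:1](C)[CH3:3]`, the tertiary carbon C1 bears two methyl groups, the hydrogen H1 and a third methyl group, whose carbon is C3. H3 is one of the three hydrogens on C3. H1-C1 breaks and N6-H1 forms, and H3-C3 breaks and C5-H3 forms: H1 ends on the nitrogen of the double bond and H3 on its carbon. In the same step C1-C3 rises to a double bond and C5-N6 drops to a single bond. At the saddle point the six atoms C1, C3, H3, C5, N6 and H1 form a ring. In isobutene, `[CH2:3]=[C:1](C)C`, C1 now bears no hydrogen and C3 is a methylene end; in triaminomethane, `N[CH:5](N)[NH2:6]`, C5 bears the former H3 and three nitrogens, and N6 is an amino nitrogen with two hydrogens. The two barriers told here count from the separated molecules; in this class two molecules meet at the saddle point; all at B3LYP-D3(BJ)/def2-SVP in the gas phase, the geometries and harmonic frequencies too. To the electronic barrier is added the change in zero-point energy, the energy that a molecule's vibrations keep even at absolute zero. With zero-point energy the barrier of this step reads 55.1 kcal/mol, in electronic energy 58.6 kcal/mol: they differ by the correction, -3.5 kcal/mol. 43 steps counted for the class: a median correction of -3.1 kcal/mol, four in five between -3.8 kcal/mol and -2.5 kcal/mol; this step's correction lies inside that range. On a further step of the class take 3.1 kcal/mol off the electronic barrier and keep a margin of 0.7 kcal/mol: that held in at least four of five counted steps. Here: 55.5 kcal/mol with the median correction, 55.1 kcal/mol by the calculation: 0.4 kcal/mol apart, inside the margin. This step's electronic barrier is better taken from ωB97M-V/def2-TZVP, which on the same geometries gives 69.4 kcal/mol.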